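Notes on this step, starting at the reactant end of the path, with every bond still as drawn. The step in full: `C/[CH:4]=[CH:10]/C#N.O=[N+]([O-])c1ccc([C:1](=[O:6])[O:7][OH:2])cc1>>C[C@H:4]1[C@H:10](C#N)[O:2]1.O=[N+]([O-])c1ccc([C:1]([OH:6])=[O:7])cc1`. The step drawn here, read from left to right, is an epoxidation of an alkene by a peracid (the Prilezhaev reaction).

The alkene `C/[CH:4]=[CH:10]/C#N` has a methyl group on C4 and a cyano group on C10, and the double bond joins C4 to C10. The peracid `[O:6]=[C:1]([O:7][OH:2])c1ccc([N+](=O)[O-])cc1` has a chain running from C1 through O7 and O2 to H2, with O6 as the carbonyl oxygen on C1 and a nitro group on the ring para to C1. The product `C[C@@H:4]1[O:2][C@H:10]1C#N` holds a three-membered ring. In it O2 links C4 and C10. The product `[O:7]=[C:1]([OH:6])c1ccc([N+](=O)[O-])cc1` has the former H2 on O6. Reading the two sides against each other: C4-O2, C10-O2 and H2-O6 form, while O2-H2 and O2-O7 break. C4-C10 drops to a single bond, C1-O6 drops to a single bond, and O7-C1 rises to a double bond. So O2 goes over to the alkene, and H2 ends up on O6.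

Ground rules for the rest of these notes. Energies are given in electronic energy at B3LYP-D3(BJ)/def2-SVP in the gas phase and a barrier is counted from the complex of the two partners, unless something else is named. Also, by bond order is meant the Wiberg bond order in the IAO basis.

The atom to watch is O2, the one shared by C4-O2, C10-O2, O2-H2 and O2-O7, with H2-O6 alongside them. In the calculation, at 5% of the stretch of the path in which the bonds change, the electronic energy at B3LYP-D3(BJ)/def2-SVP in the gas phase is 9.0 kcal/mol above the complex of the two partners, with C4-O2 at 2.30 Å (bond order 0.06), C10-O2 at 2.50 Å (0.05), H2-O6 at 1.70 Å (0.11), O2-H2 at 1.00 Å (0.74), O2-O7 at 1.47 Å (0.92).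

Where on this stretch does the transition state lie? The transition state is reached at 42% of the stretch of the path in which the bonds change. The climb to it comes to a barrier of 19.9 kcal/mol above the complex of the two partners, in electronic energy at B3LYP-D3(BJ)/def2-SVP in the gas phase. Beside that stands a barrier of 30.2 kcal/mol above the complex of the two partners, in electronic energy at ωB97M-V/def2-TZVP//B3LYP-D3(BJ)/def2-SVP in the gas phase.

How far have the forming and breaking bonds come at that point? The several forming and breaking bonds have made 29% of their change in bond order at the transition state, on average: by that measure (under 40% early, over 60% late) it is early; where it lies on the way, in per cent of the stretch, is another measure. Which stands further along there, O2-O7 or C4-O2? O2-O7 and C4-O2 are about equally far along at the transition state.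

Now the sequence. Do the two carbon-oxygen bonds at O2 change together, or one after the other? Along the path C4-O2 changes before C10-O2. And H2, between O2 and O6: do its two bonds keep pace with each other? Along the path H2-O6 and O2-H2 change together. Where do those two stand against O2-O7? Along the path O2-H2 lags behind O2-O7. At what point of the stretch does O2-O7 reach the middle of its change? O2-O7 reaches half of its change at 44% of the stretch of the path in which the bonds change. The path has a single stage.

Back to O2, C4, C10 and H2. On the computed path, at 49% of the stretch of the path in which the bonds change, the electronic energy at B3LYP-D3(BJ)/def2-SVP in the gas phase is 19.2 kcal/mol above the complex of the two partners, with C4-O2 at 1.83 Å (bond order 0.49), C10-O2 at 2.12 Å (0.32), H2-O6 at 1.59 Å (0.18), O2-H2 at 1.03 Å (0.68), O2-O7 at 1.89 Å (0.42). At 49% of that stretch the path is not yet at its end: the energy there lies 72.7 kcal/mol above the minimum at the product end of the path. The calculation assigns the step a reaction energy of -53.5 kcal/mol between the minima at the two ends of the path, in electronic energy at B3LYP-D3(BJ)/def2-SVP in the gas phase.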